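Which bonds change in `N#[C:9][CH2:7]/[CH:6]=[N:8]/O>>N#[C:9][N:8](O)[CH:6]=[CH2:7]`, and what margin do I keep on the barrier of a further step of the same sort?

N8-C9 has to be made and C7-C9 has to be broken. A class here gathers steps in which the same bonds change; in this step a carbon-nitrogen bond forms, a carbon-carbon bond breaks, a carbon-carbon single bond becomes a double bond and a carbon-nitrogen double bond becomes a single bond; its fellow members are steps that start from one molecule, from a public data set, recomputed here. The sorting looks at the changing bonds and at which of them share an atom, at nothing beyond in the molecule; the members hold up to 10 non-hydrogen atoms.

Take the reactant `N#[C:9][CH2:7]/[CH:6]=[N:8]/O` atom by atom. It is an oxime and an open chain: a hydroxyl oxygen sits on N8, N8 is double-bonded to C6, C6 bears one hydrogen and is joined to C7, and C7 is a methylene carbon joined to C9. C9 is the carbon of a cyano group, triple-bonded to the terminal nitrogen. N8 has two neighbours here, the oxygen and C6.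

C9 is the atom shared by the two bonds named at the start: the new bond ties it to N8, and its bond to C7 is lost. In the same step C7-C6 rises to a double bond and C6-N8 drops to a single bond. At the saddle point C6, C7, N8 and C9 form a ring of four atoms.

What is new in the product `[CH2:7]=[CH:6][N:8](O)[C:9]#N` is a vinyl group, made of C6 and C7, and a nitrogen with three neighbours: N8 bears the hydroxyl oxygen, the vinyl carbon C6 and the cyano carbon C9.

Both barriers count from the minimum at the reactant end of the path, at B3LYP-D3(BJ)/def2-SVP in the gas phase, with geometries and harmonic frequencies of that level; in this class one molecule passes through the saddle point. The energy that vibrations keep at absolute zero, the zero-point energy, differs between starting point and saddle point: that difference is added to the electronic barrier. This step has an electronic barrier of 72.2 kcal/mol; with zero-point energy it stands at 70.4 kcal/mol: a correction of -1.8 kcal/mol. Among 281 steps of this class the correction runs from -3.2 kcal/mol to -1.4 kcal/mol in four cases of five, with -2.1 kcal/mol as its median; the step told here lies inside that range. For a further step of the class: its electronic barrier less 2.1 kcal/mol, margin 1.1 kcal/mol: enough in at least four of five counted steps. The rule's answer for this step is 70.1 kcal/mol, the calculated barrier 70.4 kcal/mol; they part by 0.3 kcal/mol: inside the margin.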